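Notes to self, four rival additions from one pair of molecules. The diene is `c1ccc(S[C:5]([CH:1]=[CH2:8])=[CH2:9])cc1`. The phenylthio group sits on the inner carbon C5, C9 is the methylene end on C5, and C8 is the methylene end on C1. The partner is `FC(F)[CH:4]=[O:6]`. The difluoromethyl group sits on the carbonyl carbon C4, and O6 is the carbonyl oxygen.

The fork is in which diene end meets which carbonyl atom. On the meta paths, drawn as `c1ccc(S[C:5]([CH:1]=[CH2:8])=[CH2:9])cc1.FC(F)[CH:4]=[O:6]>>FC(F)[C@H:4]1[CH2:9][C:5](Sc2ccccc2)=[CH:1][CH2:8][O:6]1`, C9-C4 and C8-O6 form. On the para paths, drawn as `c1ccc(S[C:5]([CH:1]=[CH2:8])=[CH2:9])cc1.FC(F)[CH:4]=[O:6]>>FC(F)[C@H:4]1[CH2:8][CH:1]=[C:5](Sc2ccccc2)[CH2:9][O:6]1`, C8-C4 and C9-O6 form. Each pairing then goes by two names, exo and endo, with the same bonds forming. The two configurations at C4 make mirror-image products, and each path gives both, so the drawn hand is arbitrary. The reacting atoms form a ring of six atoms at every transition state. In the meta drawing C5-C1 rises to a double bond. C9-C5 drops to a single bond, C1-C8 drops to a single bond, and C4-O6 drops to a single bond.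

Now the forecast from the structures alone. The forecaster reasoned that the sulfur lone pair would push density onto C9. It reasoned that C4 would be the strongly electrophilic atom of the aldehyde. The forecaster expected that pairing C9 with C4 and C8 with O6 would be the best match, and that both para geometries would suffer from a mismatch. The forecaster expected that exo would lie below endo within each pairing, since the endo difluoromethyl group would stand close to the phenylthio group. The forecaster judged that the barriers would rise in the sequence exo meta, endo meta, exo para, endo para.

Convention for everything below: the setting, unless another is named: electronic energy, ωB97M-V/def2-TZVP//B3LYP-D3(BJ)/def2-SVP, the gas phase, with a barrier measured from the separated molecules. On the sequence of barriers: the blind forecast that the barriers would rise in the order the exo meta path, the endo meta path, the exo para path and the endo para path holds as far as the calculation tells them apart: in rising order of the barrier in electronic energy above the separated molecules at ωB97M-V/def2-TZVP//B3LYP-D3(BJ)/def2-SVP in the gas phase: the endo meta path, 15.1 kcal/mol, and the exo meta path, 15.4 kcal/mol, about the same; the exo para path, 18.0 kcal/mol, and the endo para path, 18.2 kcal/mol, about the same.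

Next, the saddle points, path by path. The bond orders are of Wiberg's kind, in the IAO basis, at B3LYP-D3(BJ)/def2-SVP. The exo meta saddle point shows lengths of 1.93 Å for C9-C4 and 2.27 Å for C8-O6 at the transition state of the exo meta path. There, on average the two forming bonds stand at 38% of their change in bond order. The endo meta saddle point shows lengths of 1.96 Å for C9-C4 and 2.21 Å for C8-O6 at the transition state of the endo meta path. There, on average the two forming bonds stand at 38% of their change in bond order. The exo para saddle point comes with lengths of 2.05 Å for C8-C4 and 2.08 Å for C9-O6 at the transition state of the exo para path. There, on average the two forming bonds stand at 40% of their change in bond order. The endo para saddle point comes with lengths of 2.05 Å for C8-C4 and 2.07 Å for C9-O6 at the transition state of the endo para path. There, on average the two forming bonds stand at 40% of their change in bond order.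

Back to the two meta barriers: the barrier in electronic energy above the separated molecules at ωB97M-V/def2-TZVP//B3LYP-D3(BJ)/def2-SVP in the gas phase of the endo meta path and that of the exo meta path lie 0.3 kcal/mol apart, which counts as about the same. The endo meta path and the exo meta path lie too close to name a winner.

Now the endo meta path beside each para path. The barrier in electronic energy above the separated molecules at ωB97M-V/def2-TZVP//B3LYP-D3(BJ)/def2-SVP in the gas phase of the endo meta path lies 2.9 kcal/mol below that of the exo para path. Likewise, the barrier in electronic energy above the separated molecules at ωB97M-V/def2-TZVP//B3LYP-D3(BJ)/def2-SVP in the gas phase of the endo meta path lies 3.1 kcal/mol below that of the endo para path. Across all four paths the calculation shows a range of 3.1 kcal/mol between the lowest and the highest value of the barrier in electronic energy above the separated molecules at ωB97M-V/def2-TZVP//B3LYP-D3(BJ)/def2-SVP in the gas phase in the series.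

How evenly do the two new bonds form at each saddle point? In rising order of the synchronicity at the transition state: the exo meta path, 0.62, and the endo meta path, 0.67, about the same; the exo para path, 0.85, and the endo para path, 0.86, about the same. On the meta side, C9-C4 is further along than C8-O6 at the transition state of the exo meta path, and C9-C4 is further along than C8-O6 at the transition state of the endo meta path. As for position along the path, the transition state is early in all four paths.

Worth keeping for the geometry level: a barrier of 9.0 kcal/mol in electronic energy above the separated molecules at B3LYP-D3(BJ)/def2-SVP in the gas phase on the exo meta path, and a barrier of 8.1 kcal/mol in electronic energy above the separated molecules at B3LYP-D3(BJ)/def2-SVP in the gas phase on the endo meta path. Beside them go a barrier of 10.1 kcal/mol in electronic energy above the separated molecules at B3LYP-D3(BJ)/def2-SVP in the gas phase on the exo para path, and a barrier of 10.7 kcal/mol in electronic energy above the separated molecules at B3LYP-D3(BJ)/def2-SVP in the gas phase on the endo para path.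

Last, the products. In rising order of the reaction energy in electronic energy between the separate, relaxed molecules of the two sides at ωB97M-V/def2-TZVP//B3LYP-D3(BJ)/def2-SVP in the gas phase: the endo meta path, -35.7 kcal/mol, and the exo meta path, -35.7 kcal/mol, about the same; the endo para path, -34.3 kcal/mol, and the exo para path, -34.3 kcal/mol, about the same.

Does the reaction energy go along with the barrier here?

Among the four paths, in every pair that differs in both, the lower barrier in electronic energy above the separated molecules at ωB97M-V/def2-TZVP//B3LYP-D3(BJ)/def2-SVP in the gas phase goes with the lower reaction energy between the separate, relaxed molecules of the two sides.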